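Which bonds are made and which are broken when the two molecules of `Br[C:7]#[N+:6][O-:3].[CH2:2]=[O:5]>>Br[C:7]1=[N:6][O:3][CH2:2][O:5]1` combine?

As drawn, from left to right, this step is a 1,3-dipolar cycloaddition of a nitrile oxide to a carbonyl group.

Two bonds have to be made: C7-O5, from the nitrile oxide carbon to the carbonyl oxygen, and O3-C2, from the nitrile oxide oxygen to the carbonyl carbon. Of the bonds drawn on the left, none is lost outright. O5-C2, the double bond of the carbonyl group, drops to a single bond. C7-N6, a triple bond on the left, stands as a double bond on the right. The nitrile oxide `[O-:3][N+:6]#[C:7]Br` is a chain of C7, N6 and O3, with a formal positive charge on N6, a formal negative charge on O3 and bromine on C7. The other reactant, `[CH2:2]=[O:5]`, is formaldehyde, and C2 bears its two hydrogens. The product, `Br[C:7]1=[N:6][O:3][CH2:2][O:5]1`, is an uncharged five-membered ring of C7, N6, O3, C2 and O5.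

The comparison is of electronic energies in the gas phase; by reaction energy is meant the difference between the separate, relaxed molecules of the two sides; both levels are run on one set of geometries, from B3LYP-D3(BJ)/def2-SVP. At M06-2X/def2-TZVP this step's reaction energy is -45.9 kcal/mol; at ωB97M-V/def2-TZVP it is -47.5 kcal/mol; the shift is -1.6 kcal/mol. Among the 73 steps counted for this class, the shift has its median at -2.1 kcal/mol; -2.7 kcal/mol to -1.2 kcal/mol holds eight of ten; among those counted, this step lies inside that span. For a further step of this class, the reaction energy at ωB97M-V/def2-TZVP is estimated as the one at M06-2X/def2-TZVP less 2.1 kcal/mol, give or take 0.9 kcal/mol, that span's farthest reach from its median; that margin is on the change of level alone. Applied to this step, the rule turns -45.9 kcal/mol into -48.0 kcal/mol (less 2.1 kcal/mol), where ωB97M-V/def2-TZVP gives -47.5 kcal/mol; the difference, 0.5 kcal/mol, is inside the margin.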